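`COC(=O)[C:9](C#N)=[N+:5]=[N-:1].O=C[CH:8]=[CH2:2]>>COC(=O)[C@@:9]1(C#N)[N:5]=[N:1][CH2:2][C@@H:8]1C=O`

A diazo compound whose diazo carbon also holds a methyl ester and a cyano group meets an enal, a vinyl group joined to an aldehyde. The bonds that form are C9-C8 and N1-C2, and a ring of five atoms closes. Of the two nitrogen atoms of the diazo group, the inner and the terminal, and the carbon atoms that join up, whose charge changes most on the way to the transition state?

For the diazo compound and the enal, where the path begins, the two partners lie side by side in one complex.

The IAO charges on the labelled atoms, at B3LYP-D3(BJ)/def2-SVP, in e, each at the reactant end of the path, at the transition state and at the product end: C9 -0.15, -0.05, 0.01; N5 0.26, 0.11, -0.09; N1 -0.02, -0.01, -0.06; C8 -0.18, -0.18, -0.18; C2 -0.23, -0.25, -0.17.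

In the calculation, among the labelled atoms N5 has become more negative by 0.15 e on the way to the transition state, more than any other. N5 is the inner nitrogen of the diazo group, drawn with the formal positive charge, and it sits between the diazo carbon and the terminal nitrogen. Between the diazo compound and the enal as whole molecules, neither partner's net charge reaches 0.05 e at the transition state.

Bond by bond, the Wiberg order (IAO basis, at B3LYP-D3(BJ)/def2-SVP) at the reactant end of the path, the transition state, the product end: C9-C8 0.00, 0.32, 0.96; N1-C2 0.00, 0.47, 1.00; C9-N5 1.28, 1.17, 0.88; C8-C2 1.89, 1.42, 0.96; N5-N1 2.47, 2.24, 2.01.

A synchronicity of 1 would mean that the bonds that form or break (C9-C8 and N1-C2) have all gone through the same share of their change in bond order at the transition state; it is 0.82, and the bonds that only change their order are not counted in it.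

Reactant end of the path, transition state, product end: in that order, the sum of the Wiberg orders of the changing bonds that end at one atom: N5 (C9-N5 and N5-N1): 3.75, 3.41, 2.89, the transition state's neither the lowest nor the highest of the three by as much as 0.10.

For the closing of the ring of five atoms from the diazo group and the vinyl group, the calculation finds a 21.0 kcal/mol barrier in electronic energy above the separated molecules at ωB97M-V/def2-TZVP//B3LYP-D3(BJ)/def2-SVP in the gas phase.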